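`C=C[N:3]=[N+:4]=[N-:7].FC[C:9]#[CH:2]>>C=C[n:3]1[n:4][n:7][c:9](CF)[cH:2]1`

`CC(C)(C)[N:3]=[N+:4]=[N-:7].FC[C:9]#[CH:2]>>CC(C)(C)[n:3]1[n:4][n:7][c:9](CF)[cH:2]1`

The pair shown is made of two reactions of a single class: each time, from left to right as drawn, a 1,3-dipolar cycloaddition of an azide to an alkyne.

Single change between the two drawings: the group on N3, a vinyl group in the vinyl member and a tert-butyl group in the tert-butyl member. Left-hand side, both members: two separate molecules. One is an organic azide with the nitrogen chain N3, N4, N7, and the other is an alkyne with C9 triple-bonded to C2, where C2 carries a hydrogen and C9 a fluoromethyl group. Right-hand side, both members: one molecule, built on a triazole ring of five atoms, running N3, N4, N7, C9, C2 and back to N3. The right-hand side has two bonds that the left-hand side lacks, N3-C2 and N7-C9, and both join the former azide to the former alkyne. Gone are the triple bond C2-C9 and the drawn double bond N3-N4; each of these atom pairs stays linked as a ring bond. The formal charges on N4 and N7 are gone as well. The changed group sits directly on an atom whose bonds change, on both sides: on the left on the azide's end nitrogen N3, on the right on ring atom N3, which holds the new bond to C2.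

The four numbers rest on the structures optimised at B3LYP-D3(BJ)/def2-SVP; only the level changes; the reaction energies stay electronic and in the gas phase; reaction energies are ranked with their signs, the more negative being the lower, and not ranked at 1.0 kcal/mol or less apart; both reaction energies are defined alike: the difference between the separate, relaxed molecules of the two sides, with the left-hand side subtracted.

Taken at B3LYP/def2-SVP, the reaction energy is -69.7 kcal/mol in the vinyl member's case and -70.7 kcal/mol in the tert-butyl member's; neither is named as the lower, since 1.0 kcal/mol is too close to call.

The reaction energies at B3LYP-D3(BJ)/def2-SVP are -74.4 kcal/mol (the vinyl member) and -76.4 kcal/mol (the tert-butyl member): a difference of 2.0 kcal/mol, and the tert-butyl member lies lower.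

The difference, the tert-butyl member's reaction energy less the vinyl member's, is itself a reaction energy: that of a formal exchange, the tert-butyl member's reaction run forwards and the vinyl member's run backwards.

Putting B3LYP-D3(BJ)/def2-SVP in place of B3LYP/def2-SVP shifts the vinyl member's reaction energy by -4.7 kcal/mol and the tert-butyl member's by -5.7 kcal/mol: the difference goes from -1.0 kcal/mol to -2.0 kcal/mol, a change of 1.0 kcal/mol.

For this class the count runs over 697 pairs, which draw on 504 reactions: signs aside, the median is 6.4 kcal/mol for a reaction energy's shift and 0.5 kcal/mol for a difference's change, and 1.0 kcal/mol bounds the change in eight pairs out of ten; of 446 pairs with a lower member at B3LYP/def2-SVP, that member is still the lower at B3LYP-D3(BJ)/def2-SVP in 388, the other one in 4, and the call is too close in 54; this pair is one of the pairs counted for the class.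

If a further pair from the class is to be judged, the difference at B3LYP/def2-SVP is kept as the estimate at B3LYP-D3(BJ)/def2-SVP, with 1.0 kcal/mol either way covering eight cases out of ten; of the 446 ranked pairs the ranking survives in 388; for a single reaction energy the median shift is 6.4 kcal/mol: at least twice a difference's 0.5 kcal/mol; the 1.0 kcal/mol reflects how the differences scatter, not how accurate either level is.

The rule, applied to this pair, misses by 1.0 kcal/mol, within the 1.0 kcal/mol allowed; and a ranking is possible at B3LYP-D3(BJ)/def2-SVP (the tert-butyl member lower) but not at B3LYP/def2-SVP.

How often such an estimate holds was counted on some computed cases of the class; for further cases it may hold less often.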